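Which carbon of the triple bond in `CS[C:2]#[C:3]C` ends up bonded to the oxygen of `C/[N+:5]([O-:7])=[CH:9]/c1ccc(Cl)cc1`: C2, with its methylthio group, or C3, with its methyl group?

Before any calculation enters, the drawings have to be read with care. In the molecule with the triple bond, C2 carries the sulfur and C3 carries a methyl group. In its partner, C9 is double-bonded to N5 and carries the chlorophenyl ring and one hydrogen. N5 carries a methyl group and a formal positive charge, and O7 is bonded to N5 and carries a formal negative charge. The two atoms that have to find new partners are C9 and O7, at the two ends of that chain of three atoms. Two carbons wait at the triple bond, and there are two ways of pairing them off.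

One pairing is drawn as `C/[N+:5]([O-:7])=[CH:9]/c1ccc(Cl)cc1.CS[C:2]#[C:3]C>>CS[C:2]1=[C:3](C)[O:7][N:5](C)[C@H:9]1c1ccc(Cl)cc1`. Here C9-C2 forms and O7-C3 forms, which leaves the methylthio-bearing carbon attached to C9 in the new ring. The other pairing is drawn as `C/[N+:5]([O-:7])=[CH:9]/c1ccc(Cl)cc1.CS[C:2]#[C:3]C>>CS[C:2]1=[C:3](C)[C@H:9](c2ccc(Cl)cc2)[N:5](C)[O:7]1`. Here C9-C3 forms and O7-C2 forms, which leaves the methylthio-bearing carbon attached to oxygen. Each product holds a ring of five atoms: O7, N5, C9, C2 and C3. In each product C9-N5 drops to a single bond, and the carbon-carbon triple bond has become a double bond. The drawings give the same atoms and the same kinds of bond on both sides of the fork, and they end there.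

Three things therefore remain open. What do the new bonds look like at each transition state? How high is each barrier? Which pairing does the calculation put in front, and by what gap?

Take the path that joins C9 to C2. The reacting atoms form a ring of five atoms at its transition state, and the optimised structure has C9-C2 at 2.25 Å and O7-C3 at 2.03 Å at the transition state of the methylthio-bearing carbon at carbon path. A distance is one measure of a new bond, and bond order is another. By bond order is meant the Wiberg bond order in the IAO basis, at B3LYP-D3(BJ)/def2-SVP. On that measure, C9-C2 has made 31% of its change in bond order at the transition state of the methylthio-bearing carbon at carbon path, and O7-C3 has made 32% of its change in bond order.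

Now the path that joins C9 to C3, with the same questions put to it. The reacting atoms again form a ring of five atoms, and its optimised transition state has C9-C3 at 2.15 Å and O7-C2 at 2.16 Å at the transition state of the methylthio-bearing carbon at oxygen path. For the bond orders, C9-C3 has made 37% of its change in bond order, and O7-C2 has made 29% of its change in bond order.

Geometry alone gives no height, and the energies need a stated basis: unless something else is named, barriers are counted from the separated molecules and given in electronic energy, in the gas phase, at ωB97M-V/def2-TZVP//B3LYP-D3(BJ)/def2-SVP. What are the two barriers, then? Going from the methylthio-bearing carbon at oxygen path to the methylthio-bearing carbon at carbon path lowers the barrier in electronic energy above the separated molecules at ωB97M-V/def2-TZVP//B3LYP-D3(BJ)/def2-SVP in the gas phase by 3.8 kcal/mol, from 16.5 kcal/mol to 12.7 kcal/mol. On the opening question, the methylthio-bearing carbon at carbon path is favoured over the methylthio-bearing carbon at oxygen path, of the paths computed.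

A careful reader still wants to know more about these two saddle points. Does either new bond run ahead on the path with the methylthio-bearing carbon at carbon? O7-C3 and C9-C2 are about equally far along at the transition state of the methylthio-bearing carbon at carbon path. And where do the transition states lie between the two ends of the reaction? The transition state is early in both paths.

What about the two products? The reaction energy in electronic energy between the separate, relaxed molecules of the two sides at ωB97M-V/def2-TZVP//B3LYP-D3(BJ)/def2-SVP in the gas phase on the methylthio-bearing carbon at oxygen path, -46.3 kcal/mol, is higher than that on the methylthio-bearing carbon at carbon path, -50.4 kcal/mol.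

One last check remains: does the comparison of barriers hang on the method? The barrier in electronic energy above the separated molecules at B3LYP-D3(BJ)/def2-SVP in the gas phase on the methylthio-bearing carbon at carbon path, 8.6 kcal/mol, is lower than that on the methylthio-bearing carbon at oxygen path, 11.3 kcal/mol.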